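The diene `CO/[CH:9]=[CH:3]/[CH:1]=[CH:4]/C` carries a methoxy group on its end carbon C9 and a methyl group on its other end carbon C4, while C3 and C1 between them bear hydrogen. The aldehyde `FC(F)[CH:2]=[O:8]` has a difluoromethyl group on C2, the carbon doubly bonded to O8. What has to be known first is which bonds can form at all.

Two new bonds must close a six-membered ring, and the ends can be joined in two ways. Paths 3 and 4 form C9-C2 and C4-O8: `CO/[CH:9]=[CH:3]/[CH:1]=[CH:4]/C.FC(F)[CH:2]=[O:8]>>CO[C@H:9]1[CH:3]=[CH:1][C@@H:4](C)[O:8][C@H:2]1C(F)F`. Paths 1 and 2 form C4-C2 and C9-O8: `CO/[CH:9]=[CH:3]/[CH:1]=[CH:4]/C.FC(F)[CH:2]=[O:8]>>CO[C@H:9]1[CH:3]=[CH:1][C@@H:4](C)[C@@H:2](C(F)F)[O:8]1`. There O8 ends up on the carbon with the methoxy group. On every path C3-C1 rises to a double bond, C9-C3 and C1-C4 drop to a single bond, and C2-O8 drops to a single bond.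

Each way of joining comes in two forms. Paths 1 and 3 are endo and paths 2 and 4 are exo, with the difluoromethyl group as reference. The products differ at the carbon that bears this group: `CO[C@H]1C=C[C@@H](C)[C@@H](C(F)F)O1` from path 1, `CO[C@H]1C=C[C@@H](C)[C@H](C(F)F)O1` from path 2, `CO[C@H]1C=C[C@@H](C)O[C@H]1C(F)F` from path 3 and `CO[C@H]1C=C[C@@H](C)O[C@@H]1C(F)F` from path 4.

What should one expect from the structures alone? The forecaster reasoned that the methoxy group would push electron density through the diene onto C4. It reasoned that the difluoromethyl group would make C2 the best acceptor site of the aldehyde. The forecaster argued that joining these two sites should form C4-C2 and close O8 onto C9, with an acetal-like centre that should already help at the transition state. The forecaster expected that paths 1 and 2 would have the lower barriers, and that paths 3 and 4 would sit above them in a mismatched arrangement. Within each pair the forecaster judged that endo would lie below exo.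

Unless something else is named, barriers are counted from the separated molecules and given in electronic energy, in the gas phase, at ωB97M-V/def2-TZVP//B3LYP-D3(BJ)/def2-SVP. The sequence of the four barriers: the blind forecast that the barriers would rise in the order path 1, path 2, path 3 and path 4 holds: in rising order of the barrier in electronic energy above the separated molecules at ωB97M-V/def2-TZVP//B3LYP-D3(BJ)/def2-SVP in the gas phase: path 1, 12.6 kcal/mol; path 2, 15.2 kcal/mol; path 3, 20.5 kcal/mol; path 4, 22.2 kcal/mol.

What separates the two paths that form C4-C2? Path 1 is favoured over path 2, of the paths computed. In the calculation, the barrier in electronic energy above the separated molecules at ωB97M-V/def2-TZVP//B3LYP-D3(BJ)/def2-SVP in the gas phase of path 2 lies 2.6 kcal/mol above that of path 1. And the paths that form C9-C2? The barrier in electronic energy above the separated molecules at ωB97M-V/def2-TZVP//B3LYP-D3(BJ)/def2-SVP in the gas phase of path 1 lies 7.9 kcal/mol below that of path 3. For the exo partner, the barrier in electronic energy above the separated molecules at ωB97M-V/def2-TZVP//B3LYP-D3(BJ)/def2-SVP in the gas phase of path 1 lies 9.6 kcal/mol below that of path 4.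

Next come the transition states themselves. How far has each new bond come? By bond order is meant the Wiberg bond order in the IAO basis, at B3LYP-D3(BJ)/def2-SVP.

Take path 1: C4-C2 has covered 48% of the way to its product bond order at the transition state of path 1, and C9-O8 has covered 24% of the way to its product bond order. Path 2 can be set beside it: C4-C2 has covered 47% of the way to its product bond order at the transition state of path 2, and C9-O8 has covered 26% of the way to its product bond order. C4-C2 is further along than C9-O8 at the transition state of path 1, and at the transition state of path 2, C4-C2 is further along than C9-O8. The transition state of path 1 is early, and the transition state of path 2 is early.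

What of the other way of joining the ends? C9-C2 has covered 48% of the way to its product bond order at the transition state of path 3, and C4-O8 has covered 38% of the way to its product bond order. On path 4, C9-C2 has covered 44% of the way to its product bond order at the transition state of path 4, and C4-O8 has covered 39% of the way to its product bond order. The transition state of path 3 is central, and the transition state of path 4 is central.

One figure per path is still needed. The two forming bonds have made 36% of their change in bond order on average at the transition state of path 1, and the two forming bonds have made 37% of their change in bond order on average at the transition state of path 2. The two forming bonds have made 43% of their change in bond order on average at the transition state of path 3, and the two forming bonds have made 42% of their change in bond order on average at the transition state of path 4.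

Does that share go along with the barrier here?

Among the four paths, in every pair that differs in both, the lower barrier in electronic energy above the separated molecules at ωB97M-V/def2-TZVP//B3LYP-D3(BJ)/def2-SVP in the gas phase goes with the smaller mean share of their change in bond order that the two forming bonds have made at the transition state; in three further pairs the barrier differs though that share does not.

Now the reaction energies. In rising order of the reaction energy in electronic energy between the separate, relaxed molecules of the two sides at ωB97M-V/def2-TZVP//B3LYP-D3(BJ)/def2-SVP in the gas phase: path 2, -36.4 kcal/mol; path 1, -34.6 kcal/mol; path 3, -29.9 kcal/mol; path 4, -28.3 kcal/mol.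

Does the reaction energy go along with the barrier here?

Among the four paths, in five of the six pairs that differ in both, the lower barrier in electronic energy above the separated molecules at ωB97M-V/def2-TZVP//B3LYP-D3(BJ)/def2-SVP in the gas phase goes with the lower reaction energy between the separate, relaxed molecules of the two sides, in the other one with the higher.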